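The bonds change in a ring of five reacting atoms, three from one molecule and two from the other: `CC(C)[N:2]=[N+:3]=[N-:7].c1coc(C[C:4]#[CH:1])n1>>CC(C)[n:2]1[n:3][n:7][cH:1][c:4]1Cc1ncco1`. One molecule is isopropyl azide, a chain of three nitrogens in which N2 bears the isopropyl group, N3 carries a formal positive charge and N7 a formal negative charge. The other is a terminal alkyne: C1 bears a hydrogen, and C4 bears a methylene group. That methylene group links C4 to an oxazole ring, at the ring carbon that stands between its nitrogen and its oxygen. No bond breaks in this step. Two new bonds close the ring: N2-C4 forms at one end of the azide chain, and N7-C1 forms at the other. Within the azide chain, N2-N3 drops to a single bond. The triple bond of the alkyne, C4-C1, drops to a double bond. The new ring is a triazole in which N2 bears the isopropyl group, C4 the methylene group and C1 its hydrogen, with the two substituents on neighbouring ring atoms.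

Of this reaction's class 52 reactions are computed by us and summarised on a card (the numbers of one class's reactions, counted together); each is, as drawn, a 1,3-dipolar cycloaddition of an azide to an alkyne; they all pair an azide with a terminal alkyne; where a reaction has more than one path, the card counts the one that bonds the substituted carbon of the alkyne to the substituted nitrogen of the azide. From member to member of the card the group on the azide's nitrogen and the group on the methylene carbon beside a terminal triple bond change; as drawn they differ in nothing else. Measured from the separated molecules, every barrier here is an electronic energy at ωB97M-V/def2-TZVP//B3LYP-D3(BJ)/def2-SVP in the gas phase. The card's median barrier is 18.0 kcal/mol, and eight of ten of its barriers lie between 16.4 kcal/mol and 19.3 kcal/mol. With each member left out in turn, the median of the others misses its barrier by 1.1 kcal/mol on the mean and comes within two kcal/mol for 88% of them. Estimated from the other members alone, this reaction's barrier is 18.0 kcal/mol. For this reaction the calculation gives a barrier of 17.1 kcal/mol. This barrier lies inside the span in which eight of ten of the card's barriers lie. Estimate and calculation lie 0.9 kcal/mol apart, the estimate too high; on the mean the card errs by 1.1 kcal/mol, so this miss is about as large. At the saddle point, the card has N2-C4 between 2.20 Å and 2.25 Å in eight of ten reactions and estimates 2.23 Å; calculated: 2.22 Å; the card has N7-C1 between 2.10 Å and 2.16 Å in eight of ten reactions and estimates 2.12 Å; calculated: 2.12 Å. N2-C4 is the longer of the two forming bonds in the card's estimate and in the calculation alike.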